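`C1CC([NH2+:6][BH3-:4])C1.C/[CH:3]=[N:9]/C>>C1CC([NH:6][BH2:4])C1.C[CH2:3][NH:9]C`

`c1ccc([NH2+:6][BH3-:4])cc1.C/[CH:3]=[N:9]/C>>c1ccc([NH:6][BH2:4])cc1.C[CH2:3][NH:9]C`

One class holds both reactions shown: taken from left to right as drawn, either one is a transfer of two hydrogens from an amine borane to an imine.

One group separates the two reactions: the substituent on N6, a saturated four-membered ring in the cyclobutyl member and a six-membered phenyl ring in the phenyl member. The left-hand side of each reaction holds two molecules. In the amine borane, N6 bears a positive formal charge and is bonded to B4, to the ring and to two hydrogens, one of them H6; B4 bears a negative formal charge and three hydrogens, one of them H4. In the imine, C3 and N9 are joined by a double bond. The right-hand side also holds two molecules: one contains N6 and B4, now without formal charges, and the other is an amine that contains C3, N9, H4 and H6. Compared with the left-hand side, H6-N9 and H4-C3 are new bonds, while H6-N6 and B4-H4 are lost. C3-N9 drops to a single bond. On both sides of both reactions, the ring sits directly on N6, an atom whose bonds change, and B4 is the neighbour of N6. On the right-hand side, the ring belongs to the molecule with N6 and B4, apart from C3 and N9.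

Neither the kind of energy nor the medium changes: each number is an electronic reaction energy in the gas phase; structures are not part of the comparison: reactants and products are those optimised at B3LYP-D3(BJ)/def2-SVP for both levels; a difference of 1.0 kcal/mol or less is too close to call; above that, the lower reaction energy is the more negative or less positive one; for both members the reaction energy is taken between the separate, relaxed molecules of the two sides, right-hand side less left-hand side.

At B3LYP/def2-SVP the cyclobutyl member shows a reaction energy of -26.6 kcal/mol, the phenyl member one of -31.2 kcal/mol: a difference of 4.6 kcal/mol, and the phenyl member lies lower.

At B3LYP-D3(BJ)/def2-SVP the reaction energy of the cyclobutyl member is -25.8 kcal/mol and that of the phenyl member -30.6 kcal/mol; the phenyl member's reaction energy is the lower of the two, by 4.8 kcal/mol.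

The difference, the phenyl member's reaction energy less the cyclobutyl member's, is itself a reaction energy: that of a formal exchange, the phenyl member's reaction run forwards and the cyclobutyl member's run backwards.

The step from B3LYP/def2-SVP to B3LYP-D3(BJ)/def2-SVP changes the reaction energy of the cyclobutyl member by +0.8 kcal/mol and that of the phenyl member by +0.6 kcal/mol; that takes the difference from -4.6 kcal/mol to -4.8 kcal/mol: a change of 0.2 kcal/mol.

The count for this class covers 151 pairs built from 125 reactions: 0.2 kcal/mol is the median size of a difference's change, 0.3 kcal/mol that of a reaction energy's shift; in eight pairs out of ten the change is 0.7 kcal/mol or less; for the 97 pairs that can be ranked at B3LYP/def2-SVP, the ranking at B3LYP-D3(BJ)/def2-SVP is the same in 89, reversed in none and too close to call in 8; this pair was itself counted.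

Given a further pair from this class, take the difference as it stands at B3LYP/def2-SVP and use that value at B3LYP-D3(BJ)/def2-SVP: eight pairs out of ten stay within 0.7 kcal/mol; the ranking is kept in 89 of 97 ranked pairs; single reaction energies are shifted more, but less than twice as much: 0.3 kcal/mol against 0.2 kcal/mol in the median; the 0.7 kcal/mol reflects how the differences scatter, not how accurate either level is.

This pair's own difference changes by 0.2 kcal/mol between the two settings, within the rule's 0.7 kcal/mol; the ranking is the same both times: the phenyl member lies lower at B3LYP/def2-SVP and at B3LYP-D3(BJ)/def2-SVP.

How often such an estimate holds was counted on some computed cases of the class; for further cases it may hold less often.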